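`C1CCC([C@@H:6]([CH:8]=[CH2:4])[S:1][C:3]#[N:5])C1>>C1CCC(/[CH:6]=[CH:8]/[CH2:4][N:5]=[C:3]=[S:1])C1`

`c1cc([C@H:6]([CH:8]=[CH2:4])[S:1][C:3]#[N:5])co1>>c1cc(/[CH:6]=[CH:8]/[CH2:4][N:5]=[C:3]=[S:1])co1`

Each of the two reactions drawn here, read from left to right, is a [3,3]-sigmatropic rearrangement of an allylic cyanate or thiocyanate to an isocyanate or isothiocyanate.

In the cyclopentyl member and the 3-furyl member alike, the working part is the same: a thiocyanate on an allyl unit. S1 is bonded to C6 and to C3, C3 carries N5 through a triple bond, and C6 is joined to C8, which carries the end methylene C4 through a double bond. That makes a chain of six atoms, C4, C8, C6, S1, C3, N5, with a reacting atom at each end. One new bond forms, N5-C4, and one breaks, S1-C6. The remaining bonds adjust to suit: C6-C8 rises to a double bond, C8-C4 drops to a single bond, C3-S1 rises to a double bond, and N5-C3 goes from a triple bond to a double bond. The one group that changes stands on C6, directly on an atom that loses a bond. In the cyclopentyl member it is a saturated ring of five carbons; in the 3-furyl member it is a furan ring of four carbons and one oxygen, joined through a ring carbon that has no bond to the oxygen. Each product carries its isothiocyanate on the methylene C4 and keeps its group on C6, now an alkene carbon.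

For either member a barrier is the height above the reactant at its lowest located minimum; all barriers here come from one level, B3LYP-D3(BJ)/def2-SVP, in the gas phase; no lower barrier is named where the two lie within 1.0 kcal/mol; no structure is optimised anew for the other kind of energy: geometries and harmonic frequencies are those of B3LYP-D3(BJ)/def2-SVP; the zero-point-corrected energy is the electronic energy plus the zero-point energy of the harmonic vibrations.

In electronic energy one finds a barrier of 16.3 kcal/mol for the cyclopentyl member and of 11.6 kcal/mol for the 3-furyl member: the 3-furyl member has the lower one, by 4.7 kcal/mol.

The cyclopentyl member comes to a barrier of 16.0 kcal/mol in the zero-point-corrected energy, the 3-furyl member to one of 11.4 kcal/mol; the gap is 4.6 kcal/mol, and the lower barrier is the 3-furyl member's.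

From electronic energy to the zero-point-corrected energy the cyclopentyl member's barrier moves by -0.3 kcal/mol and the 3-furyl member's by -0.2 kcal/mol; taken as the 3-furyl member's barrier less the cyclopentyl member's, the gap is -4.7 kcal/mol in electronic energy and -4.6 kcal/mol in the zero-point-corrected energy, a move of 0.1 kcal/mol.

Among 206 counted pairs that 148 reactions of the class form, the same change of the kind of energy moves a barrier by 1.1 kcal/mol in the median and a pair's gap by 0.2 kcal/mol, sizes without sign; eight of ten gaps move by 0.3 kcal/mol or less; of the 141 pairs whose gap is called in electronic energy, the order is kept in the zero-point-corrected energy by 138, turned round by none and too close to call for 3; this pair is one of those counted.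

When a further pair of the class is taken up, the gap in electronic energy carries over to the zero-point-corrected energy as it is, within 0.3 kcal/mol in eight cases of ten; a single barrier is another matter: its median move, 1.1 kcal/mol, is at least twice the gap's, 0.2 kcal/mol; these numbers are on the change of the kind of energy alone, not on how true the harmonic treatment is.

Worked on this pair: a move of 0.1 kcal/mol, within the 0.3 kcal/mol that eight of ten keep; the order of the two holds, with the 3-furyl member the lower in electronic energy as in the zero-point-corrected energy.

How often such an estimate holds was counted on some computed cases of the class; for further cases it may hold less often.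

Outside that comparison, on the same geometries, the more reliable ωB97M-V/def2-TZVP gives electronic barriers of 24.8 kcal/mol for the cyclopentyl member and 22.0 kcal/mol for the 3-furyl member.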